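`CC(=O)/[CH:2]=[N+:1](/C)[O-:7].FC(F)(F)C[C:4]#[CH:8]`

Two new bonds, C2-C4 and O7-C8, are what `CC(=O)/[CH:2]=[N+:1](/C)[O-:7].FC(F)(F)C[C:4]#[CH:8]>>CC(=O)[C@H:2]1[N:1](C)[O:7][CH:8]=[C:4]1CC(F)(F)F` demands. No bond is drawn as breaking outright: C2-N1 drops to a single bond, and C4-C8 drops to a double bond. The step drawn here, read from left to right, is a 1,3-dipolar cycloaddition of a nitrone to an alkyne.

Which atoms meet which? C2 carries a carbonyl group and a hydrogen and is doubly bonded to N1, which bears a methyl group and the negatively charged oxygen O7. The alkyne has a hydrogen on its end atom C8, and on C4 a methylene that carries the trifluoromethyl group. C2 joins C4 and O7 joins C8, so the five-membered ring of the product runs through C2, N1, O7, C8 and C4.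

Where do the structures come from? The saddle point and the minima on both sides were optimised at B3LYP-D3(BJ)/def2-SVP, and every other level is a single point on those geometries. At the saddle point the reacting atoms form a ring of five atoms, and the carbonyl group on C2 is s-trans. The level is B3LYP-D3(BJ)/def2-SVP in the gas phase, the energies are given in electronic energy and a barrier is counted from the separated molecules, unless something else is named.

How far does the barrier differ from level to level on these same structures, and in which direction? Start with the two levels that share one basis set, another than the geometry's own. In electronic energy in the gas phase, the change from B3LYP-D3(BJ)/def2-SVP to B3LYP/6-31G(d)//B3LYP-D3(BJ)/def2-SVP raises the barrier, counted from the separated molecules, by 8.6 kcal/mol. The second of these differs from the geometry's own level in its basis set alone: in electronic energy in the gas phase, the change from B3LYP-D3(BJ)/def2-SVP to B3LYP-D3(BJ)/6-31G(d)//B3LYP-D3(BJ)/def2-SVP moves the barrier, counted from the separated molecules, by 0.5 kcal/mol: the two values count as about the same. Next stands a level with another functional and another basis set: in electronic energy in the gas phase, the change from B3LYP-D3(BJ)/def2-SVP to M06-2X/6-311+G(d,p)//B3LYP-D3(BJ)/def2-SVP raises the barrier, counted from the separated molecules, by 3.8 kcal/mol. The remaining two keep the basis set of the geometry's own level and change the functional. In electronic energy in the gas phase, the change from B3LYP-D3(BJ)/def2-SVP to PBE0-D3(BJ)/def2-SVP//B3LYP-D3(BJ)/def2-SVP lowers the barrier, counted from the separated molecules, by 1.3 kcal/mol. The other of the pair completes the round: in electronic energy in the gas phase, the change from B3LYP-D3(BJ)/def2-SVP to ωB97X-D/def2-SVP//B3LYP-D3(BJ)/def2-SVP raises the barrier, counted from the separated molecules, by 2.3 kcal/mol.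

How high, then, is the barrier at each level? In the calculation, level after level on the same structures (the saddle point and the minima on both sides, from B3LYP-D3(BJ)/def2-SVP), the barrier in electronic energy above the separated molecules in the gas phase reads 5.4 kcal/mol at B3LYP-D3(BJ)/def2-SVP, 14.0 kcal/mol at B3LYP/6-31G(d), 4.9 kcal/mol at B3LYP-D3(BJ)/6-31G(d), 9.2 kcal/mol at M06-2X/6-311+G(d,p), 4.1 kcal/mol at PBE0-D3(BJ)/def2-SVP and 7.7 kcal/mol at ωB97X-D/def2-SVP.

And the energy of the whole reaction, from the two separate molecules to the ring? The calculation gives a reaction energy of -50.2 kcal/mol in electronic energy between the separate, relaxed molecules of the two sides at B3LYP-D3(BJ)/def2-SVP in the gas phase, and beside it a reaction energy of -43.6 kcal/mol in electronic energy between the separate, relaxed molecules of the two sides at B3LYP/6-31G(d)//B3LYP-D3(BJ)/def2-SVP in the gas phase. The next two levels bring a reaction energy of -51.5 kcal/mol in electronic energy between the separate, relaxed molecules of the two sides at B3LYP-D3(BJ)/6-31G(d)//B3LYP-D3(BJ)/def2-SVP in the gas phase and a reaction energy of -50.9 kcal/mol in electronic energy between the separate, relaxed molecules of the two sides at M06-2X/6-311+G(d,p)//B3LYP-D3(BJ)/def2-SVP in the gas phase. The pair that remains has a reaction energy of -57.7 kcal/mol in electronic energy between the separate, relaxed molecules of the two sides at PBE0-D3(BJ)/def2-SVP//B3LYP-D3(BJ)/def2-SVP in the gas phase and a reaction energy of -56.5 kcal/mol in electronic energy between the separate, relaxed molecules of the two sides at ωB97X-D/def2-SVP//B3LYP-D3(BJ)/def2-SVP in the gas phase.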